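Start with the bonds you have to make and break, and read them off the drawing: `C/[CH:6]=[CH:3]/[CH2:7][B:5](F)F>>C[C@H:6]([CH:3]=[CH2:7])[B:5](F)F`. The step drawn here, read from left to right, is a 1,3-borotropic shift of an allylboron compound. Which bonds are they? B5-C6 forms and B5-C7 breaks. What do you have on the left? An open chain of four carbons: a methyl group on C6, a double bond between C6 and C3, and C7 as a methylene carbon holding B5, which bears two fluorines. And on the right? B5, with its two fluorines, stands on C6, and C7 has become the methylene end of a vinyl group. C7-C3 rises to a double bond, and C3-C6 drops to a single bond. What sits at C6 in the product? Four different partners: the methyl group, one hydrogen, C3 and B5, and you see it drawn as a stereocentre. A reaction energy is the difference between the reactant and the product, each at its lowest located minimum; the two levels differ in how the energy is computed, not in the structures: the geometries are those of B3LYP-D3(BJ)/def2-SVP; electronic energies in the gas phase are used throughout. The reaction energy of this step is 4.6 kcal/mol at B3LYP/def2-SVP, 3.7 kcal/mol at B3LYP-D3(BJ)/def2-SVP; that is a shift of -0.9 kcal/mol. In this class, with 211 steps counted, the median shift is -1.9 kcal/mol and eight of ten fall between -2.9 kcal/mol and -0.8 kcal/mol; among those counted, this step lies inside that span. For a further step in this class, the class's rule gives that step's reaction energy at B3LYP-D3(BJ)/def2-SVP as the one at B3LYP/def2-SVP less 1.9 kcal/mol, give or take 1.1 kcal/mol (how far that span reaches from its median); the margin is on the shift between the two levels alone, not on how accurate either level is. On this step: 4.6 kcal/mol less 1.9 kcal/mol gives 2.7 kcal/mol; at B3LYP-D3(BJ)/def2-SVP the calculation gives 3.7 kcal/mol, a gap of 1.0 kcal/mol, inside the margin.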